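Take the reaction as drawn, `[BH3-:5][NH3+:9].Cc1cccc(/[CH:6]=[N:3]/C)c1>>[BH2:5][NH2:9].Cc1cccc([CH2:6][NH:3]C)c1`, and start with what sits on the reacting atoms. On the left stands the amine borane `[BH3-:5][NH3+:9]`. B5 carries three hydrogens, H5 among them, and N9 carries three hydrogens, H9 among them. Boron and nitrogen are bonded to each other, with a formal negative charge drawn on boron and a formal positive charge drawn on nitrogen. Beside it stands the imine `C/[N:3]=[CH:6]/c1cccc(C)c1`. Its carbon, C6, bears one hydrogen and a benzene ring. Its nitrogen, N3, bears a methyl group. The drawing puts the benzene ring and that methyl group on opposite sides of the C6-N3 double bond. The benzene ring carries a second methyl group, meta to the ring carbon attached to C6, and that group sits on no reacting atom.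

As drawn, from left to right, this step is a transfer of two hydrogens from an amine borane to an imine.

Follow the two hydrogens by their labels. H5 starts on boron and ends on carbon: B5-H5 breaks and H5-C6 forms. H9 starts on one nitrogen and ends on the other: H9-N9 breaks and H9-N3 forms. That makes two bonds that form and two that break, all in this one step as written. B5 and N9 are neighbours, and so are C6 and N3, so the two hydrogens leave one bonded pair of atoms and arrive on another bonded pair. On the imine side, C6-N3 drops to a single bond. The product there is the secondary amine `C[NH:3][CH2:6]c1cccc(C)c1`. Its C6 now carries two hydrogens and the benzene ring, and its N3 carries the former H9, the methyl group and C6. On the other side stands `BN`, where boron and nitrogen each keep two hydrogens and the drawing shows no formal charges. The bond between boron and nitrogen is drawn single on both sides of the arrow. The benzene ring and both methyl groups come through the step unchanged as drawn.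

Counted from the complex of the two partners, the energies are electronic, at B3LYP-D3(BJ)/def2-SVP in the gas phase; how far a bond has come is measured by the share made of its change in Wiberg bond order from end to end of the path. This step's barrier is 19.6 kcal/mol and its reaction energy -17.9 kcal/mol. The saddle point in numbers: H9-N3 1.25 Å (bond order 0.48), H5-C6 1.67 Å (bond order 0.25), H9-N9 1.33 Å (bond order 0.42) and B5-H5 1.33 Å (bond order 0.67). 39%: so far, on the mean, the four forming and breaking bonds have come at the saddle point; over 82 steps of the class, computed alike, the median is 38%, and the middle eight tenths run from 35% to 40%: this step lies at the upper edge of that span, within a point of its end. Up to a reaction energy of -20.6 kcal/mol, their median, these steps make up the more downhill half, with saddle points at a median of 38%; the other half at 38%: within a point of each other: in this class the two halves do not part; this step is of the less downhill half. Its class beside two others computed alike, in the order of their median reaction energies; each gives that median and the median of how far the bonds have come at the saddle points: 223 steps of the kind a Curtius rearrangement: -47.6 kcal/mol, 34%; this step's own class, 82 steps: -20.6 kcal/mol, 38%; 113 steps of the kind a loss of dihydrogen from a cyclohexa-1,4-diene to an arene: -2.4 kcal/mol, 48%. On a next step of this step's class allow for 3 points to either side of the class's median: eight of ten or more of its steps lie within that. At the more reliable ωB97M-V/def2-TZVP the median reaction energy for the Curtius rearrangement would be about -56 kcal/mol in place of -47.6 kcal/mol.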